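Note to self, reading the drawing before any energy: `CO[C:7]([CH:3]=[CH2:2])=[CH2:4].CC[C:9]#[C:1]C(=O)OC>>CC[C:9]1=[C:1](C(=O)OC)[CH2:4][C:7](OC)=[CH:3][CH2:2]1`. In `[CH2:2]=[CH:3][C:7](=[CH2:4])OC` the methoxy group sits on C7, an inner carbon of the chain, and C7 is bonded to C3 and to the methylene end C4. The other end, C2, is a bare methylene on C3. In `CC[C:9]#[C:1]C(=O)OC` the two alkyne carbons each carry one group: the ethyl group on C9 and the ester group on C1.

Two bonds form: C2-C9 and C4-C1. C3-C7 rises to a double bond, while C2-C3 and C7-C4 each drop to a single bond. C9-C1, triple on the left, is drawn double on the right. The product as drawn holds a ring of six carbons. In that ring, C4 stands between C1 with its ester group and C7 with its methoxy group.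

As drawn, from left to right, this step is a Diels-Alder reaction with an alkyne as the dienophile. Turning an acyl group about its bond to the alkyne carbon can give more than one saddle point, and only one of them is given here, so its barrier is not shown to be the lowest; in a check of twelve reactions of ester and ketone alkynes (b3lyp-d3bj with def2-svp, three starts each, one group turned) two or three were found, the next about as high as the lowest on ten.

The saddle point and the minima on both sides were optimised at B3LYP-D3(BJ)/def2-SVP in the gas phase. At the saddle point the reacting atoms form a ring of six atoms. How high does that saddle point stand above the two molecules? And how far does the number differ between levels, when each of the others is a single point on those structures?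

Unless something else is named, barriers are counted from the separated molecules and given in electronic energy, in the gas phase, at B3LYP-D3(BJ)/def2-SVP. The geometry's own level has a barrier that comes to 15.8 kcal/mol above the separated molecules, in electronic energy at B3LYP-D3(BJ)/def2-SVP in the gas phase. For the whole step it has a reaction energy of -68.1 kcal/mol between the separate, relaxed molecules of the two sides, in electronic energy at B3LYP-D3(BJ)/def2-SVP in the gas phase.

What is the barrier once the dispersion term is taken off? On the same geometries the calculation gives a barrier that comes to 26.2 kcal/mol above the separated molecules, in electronic energy at B3LYP/def2-SVP//B3LYP-D3(BJ)/def2-SVP in the gas phase. The step as a whole comes to a reaction energy of -58.5 kcal/mol between the separate, relaxed molecules of the two sides, in electronic energy at B3LYP/def2-SVP//B3LYP-D3(BJ)/def2-SVP in the gas phase. At B3LYP-D3(BJ)/def2-SVP, in electronic energy, the D3(BJ) dispersion term lowers the barrier, counted from the separated molecules, by 10.4 kcal/mol.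

Two further levels share one functional and differ in basis set. The first of the pair yields a barrier that comes to 21.0 kcal/mol above the separated molecules, in electronic energy at M06-2X/6-311+G(d,p)//B3LYP-D3(BJ)/def2-SVP in the gas phase. Its figure for the whole step is a reaction energy of -64.5 kcal/mol between the separate, relaxed molecules of the two sides, in electronic energy at M06-2X/6-311+G(d,p)//B3LYP-D3(BJ)/def2-SVP in the gas phase. With B3LYP-D3(BJ)/def2-SVP as the reference, M06-2X/6-311+G(d,p)//B3LYP-D3(BJ)/def2-SVP gives a barrier, counted from the separated molecules, that is 5.2 kcal/mol higher, in electronic energy in the gas phase.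

The second of the pair yields a barrier that comes to 22.5 kcal/mol above the separated molecules, in electronic energy at M06-2X/def2-TZVP//B3LYP-D3(BJ)/def2-SVP in the gas phase. For the whole step it has a reaction energy of -62.8 kcal/mol between the separate, relaxed molecules of the two sides, in electronic energy at M06-2X/def2-TZVP//B3LYP-D3(BJ)/def2-SVP in the gas phase. With B3LYP-D3(BJ)/def2-SVP as the reference, M06-2X/def2-TZVP//B3LYP-D3(BJ)/def2-SVP gives a barrier, counted from the separated molecules, that is 6.7 kcal/mol higher, in electronic energy in the gas phase.

Two other functionals remain, both with one basis set. The first brings a barrier that comes to 16.7 kcal/mol above the separated molecules, in electronic energy at PBE0-D3(BJ)/def2-TZVP//B3LYP-D3(BJ)/def2-SVP in the gas phase. Beside it stands a reaction energy of -70.1 kcal/mol between the separate, relaxed molecules of the two sides, in electronic energy at PBE0-D3(BJ)/def2-TZVP//B3LYP-D3(BJ)/def2-SVP in the gas phase. With B3LYP-D3(BJ)/def2-SVP as the reference, PBE0-D3(BJ)/def2-TZVP//B3LYP-D3(BJ)/def2-SVP moves the barrier, counted from the separated molecules, by no more than 0.9 kcal/mol, in electronic energy in the gas phase: the two values count as about the same.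

The final level on those geometries brings a barrier that comes to 22.3 kcal/mol above the separated molecules, in electronic energy at ωB97M-V/def2-TZVP//B3LYP-D3(BJ)/def2-SVP in the gas phase. Beside it stands a reaction energy of -65.5 kcal/mol between the separate, relaxed molecules of the two sides, in electronic energy at ωB97M-V/def2-TZVP//B3LYP-D3(BJ)/def2-SVP in the gas phase. With B3LYP-D3(BJ)/def2-SVP as the reference, ωB97M-V/def2-TZVP//B3LYP-D3(BJ)/def2-SVP gives a barrier, counted from the separated molecules, that is 6.5 kcal/mol higher, in electronic energy in the gas phase.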